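`Cl/[CH:7]=[CH:2]\[CH:8]=[CH2:6].N#C[C:1]#[CH:9]>>N#C[C:1]1=[CH:9][CH2:6][CH:8]=[CH:2][C@@H:7]1Cl`

`CO/[CH:7]=[CH:2]\[CH:8]=[CH2:6].N#C[C:1]#[CH:9]>>CO[C@@H:7]1[CH:2]=[CH:8][CH2:6][CH:9]=[C:1]1C#N`

The pair shown is made of two reactions of a single class: from left to right as drawn, a Diels-Alder reaction with an alkyne as the dienophile each time.

Both reactions share the alkyne, with its triple bond C9-C1 and a cyano group on C1, and both share a diene chain of four carbons, running C6, C8, C2, C7, with double bonds C6-C8 and C2-C7. On the left-hand side of the chloro member and of the methoxy member stand two separate molecules, this chain and the alkyne. On the right-hand side of each stands one molecule, built on a ring of six carbons: C1, C9, C6, C8, C2 and C7. Two new bonds close that ring: C6-C9 forms, and C7-C1 forms. C6-C8 drops to a single bond, and C2-C7 drops to a single bond. C8-C2 rises to a double bond. C9-C1 is triple on the left-hand side and double on the right-hand side. Every pair of atoms bonded on the left-hand side stays bonded on the right-hand side. The one group that is changed stands on C7: a chloro group in the chloro member, a methoxy group, bonded through its oxygen, in the methoxy member. On the left-hand side that group sits on an end carbon of the diene chain, an atom whose bonds change. On the right-hand side it sits on the ring carbon C7, an atom of the new bond C7-C1, with C1 as its neighbour.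

For both members the reaction energy is taken between the separate, relaxed molecules of the two sides, right-hand side less left-hand side; the same structures, optimised at B3LYP-D3(BJ)/def2-SVP, are used for both kinds of energy, and the harmonic frequencies come from that level; the reaction energies compared come from the single level B3LYP-D3(BJ)/def2-SVP, for the gas phase; lower means more negative or less positive, and a lower member is named only where the two differ by more than 1.0 kcal/mol; each free energy is that of ideal gases at 1 atm and 298.15 K; a product that is one molecule has less free motion than the two reactants had, and only the free energy counts that loss of entropy. The reaction energies in electronic energy are -66.3 kcal/mol (the chloro member) and -62.0 kcal/mol (the methoxy member): a difference of 4.3 kcal/mol, and the chloro member lies lower. The chloro member has a reaction energy of -49.4 kcal/mol in free energy, the methoxy member one of -44.7 kcal/mol, so that the chloro member lies 4.7 kcal/mol lower. The difference, the methoxy member's reaction energy less the chloro member's, is what a formal exchange would cost or give: the methoxy member's reaction forwards together with the chloro member's backwards. The step from electronic energy to free energy changes the reaction energy of the chloro member by +16.9 kcal/mol and that of the methoxy member by +17.3 kcal/mol; the difference was +4.3 kcal/mol and becomes +4.7 kcal/mol: a change of 0.4 kcal/mol. From 89 reactions of this class 67 pairs were formed and counted: a reaction energy shifts by 16.5 kcal/mol in the median, a difference by 0.4 kcal/mol (sizes only); eight in ten differences change by 0.6 kcal/mol at most; ranking is possible in electronic energy for 53 pairs: in free energy the ranking comes out the same in 51, opposite in none, too close to call in 2; this pair is part of that count. If the pair is a new one of this class, take the difference in free energy to be its value in electronic energy: within 0.6 kcal/mol of that value eight times out of ten; of the 53 ranked pairs the ranking survives in 51; single reaction energies are shifted at least twice as much, 16.5 kcal/mol against 0.4 kcal/mol in the median; the 0.6 kcal/mol reflects how the differences scatter, not how accurate the harmonic treatment is. This pair: a change of 0.4 kcal/mol in the difference, within the 0.6 kcal/mol that covers eight pairs in ten; and the chloro member keeps the lower reaction energy from electronic energy to free energy.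

How often such an estimate holds was counted on some computed cases of the class; for further cases it may hold less often.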